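All four paths start from the same two molecules, `CC/[CH:8]=[N+:7](/C)[O-:2]` and `C[C:4]([N+](=O)[O-])=[CH2:5]`. One holds the chain C8, N7, O2, with a positive charge drawn on N7 and a negative one on O2. The other holds the double bond C4-C5, with C4 bearing a methyl group and a nitro group, and C5 a plain methylene end. On every path the two ends of the chain, C8 and O2, each take one end of that double bond, and a ring of five atoms closes. C8-N7 drops to a single bond, and C4-C5 drops to a single bond.

The fork lies in which end goes where. In `CC/[CH:8]=[N+:7](/C)[O-:2].C[C:4]([N+](=O)[O-])=[CH2:5]>>CC[C@@H:8]1[N:7](C)[O:2][CH2:5][C@:4]1(C)[N+](=O)[O-]`, C8-C4 and O2-C5 form, and the substituted carbon C4 ends up bonded to carbon. In `CC/[CH:8]=[N+:7](/C)[O-:2].C[C:4]([N+](=O)[O-])=[CH2:5]>>CC[C@@H:8]1[N:7](C)[O:2][C@:4](C)([N+](=O)[O-])[CH2:5]1`, C8-C5 and O2-C4 form, and C4 ends up bonded to oxygen. Each of these two ways comes in an exo and an endo form, with the same bonds changing. That gives four names and four products: the exo substituted carbon at carbon path leads to `CC[C@@H]1N(C)OC[C@]1(C)[N+](=O)[O-]`, the exo substituted carbon at oxygen path to `CC[C@H]1C[C@@](C)([N+](=O)[O-])ON1C`, the endo substituted carbon at carbon path to `CC[C@H]1N(C)OC[C@]1(C)[N+](=O)[O-]`, and the endo substituted carbon at oxygen path to `CC[C@@H]1C[C@@](C)([N+](=O)[O-])ON1C`.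

By bond order is meant the Wiberg bond order in the IAO basis, at B3LYP-D3(BJ)/def2-SVP. With that in hand, three things are open. How far has each new bond come at each transition state? How high is each barrier? Does the split between exo and endo count for as much as the split between carbon and oxygen at C4?

Start with the exo substituted carbon at carbon path, where C8-C4 and O2-C5 are the new bonds. C8-C4 has covered 32% of the way to its product bond order at the transition state of the exo substituted carbon at carbon path, and O2-C5 has covered 51% of the way to its product bond order. On average the two forming bonds stand at 42% of their change in bond order. The endo form makes the same two bonds. C8-C4 has covered 29% of the way to its product bond order at the transition state of the endo substituted carbon at carbon path, and O2-C5 has covered 54% of the way to its product bond order. On average the two forming bonds stand at 42% of their change in bond order.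

Now trade the ends, with C8-C5 and O2-C4 as the new bonds. C8-C5 has covered 46% of the way to its product bond order at the transition state of the exo substituted carbon at oxygen path, and O2-C4 has covered 27% of the way to its product bond order. On average the two forming bonds stand at 36% of their change in bond order. The endo form again makes the same two bonds. C8-C5 has covered 48% of the way to its product bond order at the transition state of the endo substituted carbon at oxygen path, and O2-C4 has covered 24% of the way to its product bond order. On average the two forming bonds stand at 36% of their change in bond order.

Now the heights. The level is ωB97M-V/def2-TZVP//B3LYP-D3(BJ)/def2-SVP in the gas phase and the energies are given in electronic energy, unless something else is named; a barrier is counted from the separated molecules. In the calculation, in rising order of the barrier in electronic energy above the separated molecules at ωB97M-V/def2-TZVP//B3LYP-D3(BJ)/def2-SVP in the gas phase: the endo substituted carbon at oxygen path, 8.4 kcal/mol, and the endo substituted carbon at carbon path, 8.8 kcal/mol, about the same; the exo substituted carbon at oxygen path, 11.0 kcal/mol, and the exo substituted carbon at carbon path, 11.1 kcal/mol, about the same.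

Next, the two endo paths side by side. Computed directly, the barrier in electronic energy above the separated molecules at ωB97M-V/def2-TZVP//B3LYP-D3(BJ)/def2-SVP in the gas phase of the endo substituted carbon at carbon path and that of the endo substituted carbon at oxygen path lie 0.4 kcal/mol apart, which counts as about the same. On that pair, the endo substituted carbon at oxygen path and the endo substituted carbon at carbon path lie too close to name a winner. Within the two paths that bond C4 to oxygen, the calculation has it that the barrier in electronic energy above the separated molecules at ωB97M-V/def2-TZVP//B3LYP-D3(BJ)/def2-SVP in the gas phase of the exo substituted carbon at oxygen path lies 2.6 kcal/mol above that of the endo substituted carbon at oxygen path. Taking one path from each side of the fork, the calculation finds that the barrier in electronic energy above the separated molecules at ωB97M-V/def2-TZVP//B3LYP-D3(BJ)/def2-SVP in the gas phase of the endo substituted carbon at oxygen path lies 2.7 kcal/mol below that of the exo substituted carbon at carbon path.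

Which new bond has come further on each path? O2-C5 is further along than C8-C4 at the transition state of the endo substituted carbon at carbon path. Turning to the oxygen side, at the transition state of the exo substituted carbon at oxygen path, C8-C5 is further along than O2-C4. Likewise, at the transition state of the endo substituted carbon at oxygen path, C8-C5 is further along than O2-C4.

Where does each transition state stand along its path? The transition state of the exo substituted carbon at carbon path is central, and the transition state of the endo substituted carbon at carbon path is central. On the oxygen side, the transition state of the exo substituted carbon at oxygen path is early, and the transition state of the endo substituted carbon at oxygen path is early.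

How evenly do the two new bonds form? For the paths that bond C4 to carbon there is a synchronicity of 0.78 at the transition state of the exo substituted carbon at carbon path and a synchronicity of 0.71 at the transition state of the endo substituted carbon at carbon path. For the paths that bond C4 to oxygen there is a synchronicity of 0.73 at the transition state of the exo substituted carbon at oxygen path and a synchronicity of 0.67 at the transition state of the endo substituted carbon at oxygen path.

Now the four products. In the calculation, in rising order of the reaction energy in electronic energy between the separate, relaxed molecules of the two sides at ωB97M-V/def2-TZVP//B3LYP-D3(BJ)/def2-SVP in the gas phase: the endo substituted carbon at oxygen path, -38.1 kcal/mol; the exo substituted carbon at oxygen path, -35.8 kcal/mol; the endo substituted carbon at carbon path, -30.8 kcal/mol, and the exo substituted carbon at carbon path, -30.1 kcal/mol, about the same. Does the reaction energy go along with the barrier here?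

Among the four paths, in two of the three pairs that differ in both, the lower barrier in electronic energy above the separated molecules at ωB97M-V/def2-TZVP//B3LYP-D3(BJ)/def2-SVP in the gas phase goes with the lower reaction energy between the separate, relaxed molecules of the two sides, in the other one with the higher: the two do not go one way together; in one further pair the barrier differs though the reaction energy does not.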